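What forms and what breaks? I start with the first reaction, `O=[C:1](O)[C:3](O)(O)[CH2:2][NH2:12]>>O[C:3](O)=[CH2:2].O=[C:1](O)[NH2:12]`. C1-N12 forms. C3-C1 breaks. C2-N12 breaks. C3-C2 rises to a double bond. I count one new bond and two broken ones, plus that change of order.

Now the second reaction, `C[C:14](N)([O:5][CH:10]=[O:7])[CH3:11]>>[O+:7]#[C-:10].C[C:14](N)=[O:5].[CH4:11]`. C11-H10 forms. C10-H10 breaks. C14-C11 breaks. C10-O5 breaks. C14-O5 rises to a double bond. C10-O7 rises to a triple bond. I count one new bond and three broken ones, plus two changes of order.

With the bonds settled, I go back to the molecules. The first reaction starts from a short chain with a group at each end. C1 is a carboxyl carbon, with its carbonyl oxygen and its hydroxy group. C3 is its neighbour and bears two hydroxy groups. C2 is a methylene carbon between C3 and N12. N12 is the nitrogen of an amino group. I walk the chain: C1, C3, C2, N12. The ends of that chain are the atoms that join. At the transition state the reacting atoms form a ring of four atoms: C1, C3, C2 and N12. The carboxyl group leaves C3 and ends on the nitrogen. What is new at the end? C1 now bears N12, and the carboxyl group has become carbamic acid. C3 keeps both hydroxy groups and has a double bond to C2, a methylene end. The hydrogens of this reaction sit on the hydroxy oxygens, on C2 and on N12. Each one ends on the atom where it began.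

The second reaction starts from a formate ester. C14 bears two methyl groups, an amino group and the ester oxygen O5. One of the methyl groups carries the label C11; the other has no label. O5 links C14 to C10. C10 is the formyl carbon, with H10 on it and O7 as its carbonyl oxygen. I walk the changing bonds: from C11 to H10, from H10 to C10, from C10 to O5, from O5 to C14, and from C14 back to C11. At the transition state five of the six named atoms form a ring, and a bond that changes lies outside it. That outer bond is C10-O7. At the end the former H10 sits on C11, and that carbon has left C14: the product is methane. C10 and O7 are carbon monoxide, drawn with a formal plus on O7 and a formal minus on C10. C14 keeps its unlabelled methyl group and its amino group, and has a double bond to O5: the product is acetamide. The hydrogens of this reaction sit on the two methyl groups, on the amino group and on C10. H10 is the one that moves.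

Side by side, the two drawings differ in many places. The new bond of the first reaction joins carbon to nitrogen, and the new bond of the second joins carbon to hydrogen. The nitrogen of the first reaction changes its carbon partner. The nitrogen of the second reaction keeps its carbon throughout. The two drawings also share some features. Each starting molecule bears an amino group and a carbonyl group. Each reaction loses a carbon-carbon bond. Each ends with a new double bond at a carbon that had four single bonds at the start.

Setting the two sets of changing bonds next to each other, I see that one or more of the bonds that form or break in the second reaction end at a hydrogen atom, in the first reaction none does; both start from one molecule and end as more than one; the two are paired because their electronic barriers lie within 5.0 kcal/mol, their heavy atoms within three, they share no molecule and are not of one class.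

Back to the drawings once more. In the chain with the carboxyl group, C1 gives up C3 and takes N12. In the formate ester, C10 gives up H10 and O5 and keeps O7.

All barriers here stand at ωB97M-V/def2-TZVP on geometries from B3LYP-D3(BJ)/def2-SVP in the gas phase; each barrier is counted from the minimum at the reactant end of the path. Zero-point and thermal terms come from a frequency calculation at B3LYP-D3(BJ)/def2-SVP, at 298.15 K.

Now the chain with the carboxyl group at one end and the amino group at the other.

From electronic energy to free energy, the first reaction's barrier in kcal/mol reads 70.4 (electronic energy), 67.7 (zero-point energy added), 67.5 (enthalpy), 68.3 (free energy, harmonic, 1 atm), 68.1 (free energy, low modes after Grimme, 1 M).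

The barrier of the second reaction, kind by kind, in kcal/mol: 73.2 (electronic energy), 67.6 (with zero-point energy), 67.9 (enthalpy), 67.2 (free energy, harmonic, 1 atm), 67.4 (free energy, low modes after Grimme, 1 M).

From 1 atm to 1 M neither free-energy barrier moves: in each reaction one species becomes one saddle point. Apart from the standard state, the last step moves the first reaction's barrier by about -0.1 and the second's by about +0.2 kcal/mol: the low modes' treatment after Grimme.

In electronic energy the second reaction's barrier is the higher by 2.8 kcal/mol; in free energy (low modes after Grimme, 1 M) the two lie within 1.0 kcal/mol of each other: the gap has closed to within that mark.

Step by step, the first reaction's barrier less the second's changes by +2.9 with zero-point energy, by -0.5 on the way to enthalpy, by +1.5 on the way to free energy and by -0.4 kcal/mol in the last step: together +3.5 kcal/mol, from -2.8 kcal/mol in electronic energy to +0.7 kcal/mol in free energy (low modes after Grimme, 1 M); a plus raises the first reaction's barrier against the second's.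

The largest of the four parts is that of zero-point energy; that step leads in 81 of every 100 pairs of this kind (a hydrogen at the changing bonds in one reaction alone; both from one molecule to more than one) chosen as this one is, computed alike, in which one step leads at all.

Adding zero-point energy moves the second reaction's barrier by -5.6 and the first reaction's by -2.7 kcal/mol: the second reaction's step is the lower.

In the formate ester as drawn, C10-H10 breaks at the formyl group, on the carbon that bears O5 and O7.

Counted off the drawings, the first reaction has seven bonds to hydrogen at its start and the second nine.

Above 2,500 cm-1 the first reaction has seven modes in the reactant and seven at the saddle point, the second nine and eight; in both the first count equals the number of bonds to hydrogen atoms; the second reaction has one such mode fewer at its saddle point and one bond to hydrogen that breaks, C10-H10; the first reaction has none fewer and none that breaks.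

The first reaction's zero-point step has +0.1 from the modes above 2,500 cm-1 and -2.8 kcal/mol from all other modes together, the second's -4.2 and -1.4 kcal/mol: the part of the modes above 2,500 cm-1 is the lower in the second reaction.

As in 82 of 100 pairs of this kind, the reaction with a hydrogen among the atoms whose bonds form or break has the lower zero-point step; this share is counted over all pairs of the kind, and asks only which zero-point step is the lower.

The modes above 2,500 cm-1 are the stretches of the bonds to hydrogen; in the second reaction the hydrogen whose bond breaks has no such stretch at the saddle point, and that stretch's zero-point energy comes off the barrier; the modes above 2,500 cm-1 put 4.3 kcal/mol between the two zero-point steps, and all other modes together close 1.4 kcal/mol of that gap again.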